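On seeing `C[C@@H:3]1[C:7](=O)[O:2][CH2:1][CH:5]=[C:9]1c1ccccc1>>C/[CH:3]=[C:9](/c1ccccc1)[CH:5]=[CH2:1].O=[C:7]=[O:2]`, the forecaster thought of a six-membered ring giving up two bonds at once. The step drawn here, read from left to right, is a retro-hetero-Diels-Alder loss of carbon dioxide from a 3,6-dihydro-2-pyranone to a diene.

Before any estimate, what has to be known is what sits where. The ring holds C3, C7, O2, C1, C5 and C9. C7 carries the carbonyl oxygen and is tied to O2 and to C3. C3 bears the methyl group, C9 bears the phenyl group, and C1 is the methylene carbon joined to O2. The bonds C3-C7 and C1-O2 break. C3-C9 and C5-C1 rise to double bonds, and C9-C5 drops to a single bond. O2-C7 rises to a double bond, and C7 leaves with its two oxygens as carbon dioxide.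

How high should such a step be? The forecaster reasoned that the phenyl group on C9 would conjugate with the forming C3-C9 double bond. The methyl group on C3 was thought to stabilise the developing unsaturation at that carbon. The forecaster argued that carbon dioxide would be an excellent fragment to lose and that this would lower the cost of breaking both bonds. Two strong bonds would still have to stretch at once, and the forecaster judged that the cyclic transition state would repay that only in part.

How long should the two breaking bonds be at the top? The forecaster reasoned that C3-C7 should be the more advanced because the new double bond at the carbon bearing the methyl group would gain the most stabilisation there. C1-O2 was expected to lag somewhat. And where on the path should the top lie? The forecaster reasoned that trading an ester linkage for a conjugated diene plus carbon dioxide would leave the step close to thermoneutral. It concluded that the transition state should sit in the middle of the path.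

Each of these claims needs a number, and an energy needs a convention: unless something else is named, an energy here is an electronic energy at ωB97M-V/def2-TZVP on geometries from B3LYP-D3(BJ)/def2-SVP in the gas phase, and a barrier is counted from the minimum at the reactant end of the path.

So how high is the climb? The calculation arrives at a barrier in electronic energy above the minimum at the reactant end of the path at ωB97M-V/def2-TZVP//B3LYP-D3(BJ)/def2-SVP in the gas phase that comes to 47.4 kcal/mol. The blind forecast of 38.0 kcal/mol for the barrier in electronic energy above the minimum at the reactant end of the path at ωB97M-V/def2-TZVP//B3LYP-D3(BJ)/def2-SVP in the gas phase came out 9.4 kcal/mol too low.

What does the whole step cost or return? It comes to a -0.4 kcal/mol reaction energy in electronic energy between the minima at the two ends of the path at ωB97M-V/def2-TZVP//B3LYP-D3(BJ)/def2-SVP in the gas phase.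

Next the geometry, one bond at a time, beginning with the carbon-carbon bond. The path opens with a C3-C7 distance of 1.53 Å at the reactant end of the path and reaches a C3-C7 distance of 1.72 Å at the transition state. The forecast of 2.25 Å for C3-C7 came out 0.53 Å too long.

What of the carbon-oxygen bond? Its story starts from a C1-O2 distance of 1.42 Å at the reactant end of the path and arrives at a C1-O2 distance of 2.23 Å at the transition state. The forecast of 2.02 Å for C1-O2 came out 0.21 Å too short.

Distances alone do not say how much of a bond remains, and for that a measure has to be named: the bond orders are of Wiberg's kind, in the IAO basis and the charges are IAO charges, at B3LYP-D3(BJ)/def2-SVP. The two breaking bonds carry a C3-C7 bond order of 0.67 at the transition state and a C1-O2 bond order of 0.27. The three bonds drawn single on the left and double on the right carry a C3-C9 bond order of 1.18, a C5-C1 bond order of 1.52 and an O2-C7 bond order of 1.49. The remaining ring bond has a C9-C5 bond order of 1.37.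

Does charge collect on the oxygen that parts from C1? That atom shows -0.33 e on O2 at the reactant end of the path and -0.45 e on O2 at the transition state. The carbon that leaves with it shows 0.51 e on C7 at the reactant end of the path and 0.52 e on C7 at the transition state.

Does the path pass through any halt on the way? Along the path the bonds change in one stage. Which of the breaking bonds has gone the greater distance? C1-O2 is further along than C3-C7 at the transition state.

How far has each one come? C3-C7 stands at 30% of its change in bond order at the transition state, and C1-O2 stands at 71% of its change in bond order. The forecast that C3-C7 would be the more advanced, with C1-O2 lagging, does not hold. On average the two breaking bonds stand at 50% of their change in bond order. The blind forecast that the transition state would be central holds: the saddle point is central.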